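`Cl[C:4]#[N+:8][O-:5].O=C1CCC[CH:1]=[C:2]1F`

Five atoms make up the ring in which the bonds change: C1 and C2 of one molecule, and C4, N8 and O5 of the other. The whole reaction, with these atoms labelled, is `Cl[C:4]#[N+:8][O-:5].O=C1CCC[CH:1]=[C:2]1F>>O=C1CCC[C@H:1]2[C:4](Cl)=[N:8][O:5][C@@:2]12F`. The three-atom partner is `Cl[C:4]#[N+:8][O-:5]`, an open chain in which C4 carries a chlorine atom and a triple bond to N8, N8 carries a formal positive charge, and O5, at the other end of the chain, carries a formal negative charge. The second molecule is `O=C1CCC[CH:1]=[C:2]1F`. Its carbon ring has six members: a carbonyl carbon, three methylene groups and the two carbons of the double bond. In this ring, C2 bears the fluorine atom and is joined directly to the carbonyl carbon, while C1 bears a hydrogen atom and is joined to a methylene group.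

In this step, C4-C1 forms, joining the chlorine-bearing carbon to the hydrogen-bearing end of the double bond, and O5-C2 forms, joining the oxygen to the fluorine-bearing end. In the same step, C1-C2 drops to a single bond and C4-N8 drops to a double bond. The formal charges on N8 and O5 are gone in the drawn product, `O=C1CCC[C@H:1]2[C:4](Cl)=[N:8][O:5][C@@:2]12F`. This product is a fused bicycle: the new ring runs through C1, C4, N8, O5 and C2, and it shares C1 and C2 with the carbon ring. The chlorine atom stays on C4, now a member of the new ring. The fluorine atom stays on C2, whose four neighbours are fluorine, O5, C1 and the carbonyl carbon. The hydrogen atom stays on C1, which is also bonded to C4, C2 and a methylene group. The carbonyl group and the three methylene groups remain in the six-membered ring as drawn, and C1 and C2 are both drawn as stereocentres.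

51 reactions that we have computed ourselves make up a card of this reaction's class: each, as drawn, a 1,3-dipolar cycloaddition of a nitrile oxide to an alkene, each with a path that joins its two ends; all of them pair a nitrile oxide with a cyclic enone, and vary in the group on the nitrile oxide's carbon and in the group on the double-bond carbon beside the carbonyl carbon of the cyclohexenone. Energies are electronic energies at ωB97M-V/def2-TZVP//B3LYP-D3(BJ)/def2-SVP in the gas phase; a barrier counts from the separated molecules. The card's barriers have a median of 12.2 kcal/mol; eight of ten lie between 8.6 kcal/mol and 14.5 kcal/mol. How far such an estimate carries, the members show: left out in turn and given the median of the others, they are missed by 2.0 kcal/mol on the mean; for 57% of them the estimate lies within two kcal/mol. Left out in its turn, this reaction is given 12.2 kcal/mol. The calculation gives a barrier of 8.6 kcal/mol. Among the card's barriers this one lies at the lower edge of the span that holds eight of ten. At 3.6 kcal/mol too high, the estimate's miss is larger than the card's mean error of 2.0 kcal/mol. At the saddle point, for C4-C1 eight of ten of the card's reactions have 2.12 Å to 2.28 Å, the card estimates 2.21 Å, and the calculation gives 2.23 Å; for O5-C2 eight of ten of the card's reactions have 2.20 Å to 2.56 Å, the card estimates 2.31 Å, and the calculation gives 2.53 Å. As judged by how far its bonds have changed, the saddle point is early.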